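`C/[N+:2]([CH2-:9])=[CH:1]\c1ccccc1.Cl[C:7]#[CH:4]`

Five atoms make up the ring in which the bonds change, C1, N2 and C9 on one partner and C4 and C7 on the other: `C/[N+:2]([CH2-:9])=[CH:1]\c1ccccc1.Cl[C:7]#[CH:4]>>C[N:2]1[CH2:9][C:7](Cl)=[CH:4][C@@H:1]1c1ccccc1`. As drawn, from left to right, this step is a 1,3-dipolar cycloaddition of an azomethine ylide to an alkyne.

I read the drawing the way I read any scheme. One partner is `C/[N+:2]([CH2-:9])=[CH:1]\c1ccccc1`. N2 carries a methyl group and the formal positive charge. It is double-bonded to C1, which bears a hydrogen and the phenyl ring, and single-bonded to C9, a methylene end with the formal negative charge. The other partner is `Cl[C:7]#[CH:4]`: C7 bears the chlorine, C4 bears a hydrogen, and a triple bond joins them.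

The product is `C[N:2]1[CH2:9][C:7](Cl)=[CH:4][C@@H:1]1c1ccccc1`. N2 keeps its methyl group, C1 keeps the phenyl ring and C7 keeps the chlorine. C4 and C7 are joined by a double bond there, and N2 carries no charge. Two bonds form: C1-C4 closes one side of the ring and C9-C7 closes the other. C1-N2 drops to a single bond. The reaction as drawn pairs C1 with C4 and C9 with C7, so the chlorine-bearing C7 ends up next to the methylene carbon C9, and the hydrogen-bearing C4 ends up next to C1. N2 stays in the ring between C1 and C9.

That much anyone can read from the drawing. What the drawing leaves open is how high the climb is and where the transition state stands. For the energies here, unless something else is named, barriers are counted from the complex of the two partners and given in electronic energy, in the gas phase, at B3LYP-D3(BJ)/def2-SVP. For the bonds, the bond orders are of Wiberg's kind, in the IAO basis.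

How high is the climb to the transition state? The calculation gives a 3.1 kcal/mol barrier at B3LYP-D3(BJ)/def2-SVP in the gas phase, in electronic energy, above the complex of the two partners. Beside it stands a 3.5 kcal/mol barrier at ωB97M-V/def2-TZVP//B3LYP-D3(BJ)/def2-SVP in the gas phase, in electronic energy, above the complex of the two partners.

Where along the path does that transition state lie? 20% of the stretch of the path in which the bonds change lies before the transition state. Is it an early or a late one? Early or late is judged here by the bond orders: on average the two forming bonds have come 15% of their way at the transition state (early under 40%, late over 60%), which makes it early; the place on the way, in per cent of the stretch, is a second measure. The path has a single stage.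

Now look at the atoms that have to meet, C1 with C4 and C9 with C7: once 51% of the stretch of the path in which the bonds change lies behind, the electronic energy at B3LYP-D3(BJ)/def2-SVP in the gas phase has come to 11.6 kcal/mol below the complex of the two partners; C1-C4 measures 2.31 Å (bond order 0.48), C9-C7 measures 2.01 Å (0.64). Take the same pairs, C1 with C4 and C9 with C7, once again: once 98% of that stretch lies behind, the energy has come to -63.0 kcal/mol; C1-C4 measures 1.72 Å (bond order 0.90), C9-C7 measures 1.53 Å (0.98).

Note that the point at 98% of that stretch is not the path's end: its energy stands 16.4 kcal/mol above the minimum at the product end of the path. The step comes with a reaction energy of -79.4 kcal/mol at B3LYP-D3(BJ)/def2-SVP in the gas phase, in electronic energy, between the minima at the two ends of the path.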